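In `C[N+:4](=[CH2:1])[C-:8](C#N)[CH:7]=[O:3]>>C[N:4]1[CH2:1][O:3][CH:7]=[C:8]1C#N` the new bond C1-O3 forms, C8-C7 rises to a double bond, N4-C1 drops to a single bond and C7-O3 drops to a single bond. The open chain `C=[N+](C)[C-](C#N)C=O` closes to the five-membered ring of `CN1COC=C1C#N`, with nitrogen and oxygen among the ring atoms and the cyano group on the ring carbon bonded to nitrogen.

The second member, `[CH2:1]=[N+:4](C)[C-:8](C#N)[C:7](=[O:3])COC(C)=O`, differs in one place: the hydrogen on C7 is replaced by an acetoxymethyl group. C7 is an atom on two of the bonds that change, C8-C7 and C7-O3, and the group is attached directly to it. The ester oxygen of the group is joined to a methylene carbon, and that carbon is joined to C7.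

What does this one substitution do to the barrier? Does it alter how far the new bond has come at the transition state, or the charges on the atoms of that bond? And where does each member end?

For the energies of this pair, the level is ωB97M-V/def2-TZVP//B3LYP-D3(BJ)/def2-SVP in the gas phase and the energies are given in electronic energy, unless something else is named; a barrier is counted from the reactant at its lowest located minimum. The barrier is the opening question, and from the hydrogen member to the acetoxymethyl member the barrier in electronic energy above the reactant at its lowest located minimum at ωB97M-V/def2-TZVP//B3LYP-D3(BJ)/def2-SVP in the gas phase goes down by 3.0 kcal/mol, from 8.6 kcal/mol to 5.6 kcal/mol.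

Turning to the saddle points, the bond orders are of Wiberg's kind, in the IAO basis and the charges are IAO charges, at B3LYP-D3(BJ)/def2-SVP. In the calculation, the transition state is early in both members. O3 is bonded to the substituted carbon C7, and O3 is also an end of the forming bond C1-O3. The next bond to ask about is C1-O3. How far has it come in each member, and what charge sits on C1 and on O3 at that point? On these counts, the two members are about the same in the share of its change in bond order that C1-O3 has made, the charge on C1 and the charge on O3, all at the transition state.

The end of the step remains to be examined. For the closure of each ring, the reaction energy in electronic energy between the separate, relaxed molecules of the two sides at ωB97M-V/def2-TZVP//B3LYP-D3(BJ)/def2-SVP in the gas phase for the acetoxymethyl member, -9.6 kcal/mol, is lower than that for the hydrogen member, -7.3 kcal/mol. The geometry optimisations give their own pair of barriers: the barrier in electronic energy above the reactant at its lowest located minimum at B3LYP-D3(BJ)/def2-SVP in the gas phase for the hydrogen member, 11.1 kcal/mol, is higher than that for the acetoxymethyl member, 7.6 kcal/mol.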